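Every ring stays in place on both sides of this step, from the methylpyridine at the far end, through the pyrazole and the thiadiazole, to the piperidine: `Cc1ccc(NCc2ccnn2-c2nnc(N3CC[CH:5]([C:3]([NH:2][c:1]4c(C)ccc[n:6]4)=[O:4])CC3)s2)[n:8]c1`. No bond forms or breaks: this is a turn around the carbon-nitrogen bond in an N-aryl amide. Look at the hinge: carbonyl carbon C3 hangs from C5 of the piperidine, and N2 carries H2 and a pyridine ring through C1, whose neighbours are the ring nitrogen N6 and a carbon bearing a methyl group. Energies and structures rest on the neural network potential OrbMol v2. The drawing leaves several things open. Which group holds the side of O4 at each end? How does the bond C3-N2 respond, and does N2 keep its shape? Does the pyridine ring on N2 join in, and can H2 reach N8, the ring nitrogen at the far end of the chain?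

Start with the carbonyl oxygen. The side of O4 is held by C1 at the outset and by H2 at the finish. The torsion O4-C3-N2-H2 is about 170° at the outset, 116° at the top and about -10° at the finish. At the outset the torsion angle O4-C3-N2-C1 is about 5°, at the top -101°, at the finish about -160°. At the top both groups on N2 lean away from O4, one on each face of the carbonyl plane.

Now the hinge atoms. C3-N2 is 1.38 Å at the outset, 1.44 Å at the top and 1.37 Å at the finish. At the top the sum of the three bond angles at N2 comes to about 350°; it is 358° at the outset and 354° at the finish. At the outset C3-O4 is 1.21 Å, at the top 1.20 Å, at the finish 1.22 Å. At the top C3-C5 stands at 1.52 Å; it is 1.53 Å at the outset and 1.53 Å at the finish.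

Then the aryl ring on N2. A turn about N2-C1 comes with the motion. The departure from flat about N2-C1 passes from about 35° through about 20° at the top to about 75°.

Further out, the amine and methylene linker lead from the pyrazole to the far pyridine ring. The contact H2···N8 reads 2.3 Å at the top, against 3.9 Å at the outset and 4.2 Å at the finish.

On to the energies. Energies are gas-phase electronic energy, counted from the starting form, if nothing else is said. The climb to the top takes a 9.1 kcal/mol barrier in electronic energy. The path began from a single initial conformer. The end lies 3.6 kcal/mol above the start in electronic energy. The finish then sits behind a return barrier of 5.5 kcal/mol in electronic energy. The potential approximates ωB97M-V in def2-TZVPD. Adding thermal terms gives a free energy barrier of 8.9 kcal/mol at 298 K (Grimme's treatment of low modes). In free energy at 298 K the end lies at 3.2 kcal/mol against the start. Only one of the two ways over the top was calculated.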